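Looking at `CC(C)(N)[N:5]=[C:1]=O.C=[CH:8]C>>C=[C:8](C)[C:1](=O)[NH:5]C(C)(C)N`, what has to be made and broken among C1-C8, N5-H8, C8-H8 and N5-C1?

The steps classed with this one are steps that start from two molecules, taken from a public data set and computed anew; they share one pattern of bonds with it: a carbon-carbon bond forms, a hydrogen-nitrogen bond forms, a carbon-hydrogen bond breaks and a carbon-nitrogen double bond becomes a single bond. The class takes in which changing bonds share an atom and leaves out all else in a structure; in size the members go up to 10 non-hydrogen atoms.

C1-C8 and N5-H8 are the two bonds to make. C8-H8 is the bond to break, and N5-C1 drops to a single bond. The molecule that brings C1 and N5 is an isocyanate, `CC(C)(N)[N:5]=[C:1]=O`. Its reacting chain runs from N5 through C1 to a terminal oxygen, with a double bond on each side of C1. C1 is bonded to two atoms, N5 and that oxygen, and bears no hydrogen. N5 is also bonded to two atoms, C1 and a saturated carbon, and bears no hydrogen either. That saturated carbon carries two methyl groups and an amino group. The other molecule is propene, `C=[CH:8]C`. C8 is its central carbon, an alkene carbon that bears H8 and a methyl group and has a double bond to the methylene end. Neither molecule carries a formal charge. At the saddle point, C1, C8, H8 and N5 form a ring of four atoms. The product, `C=[C:8](C)[C:1](=O)[NH:5]C(C)(C)N`, is an amide: C1 now bears the oxygen, N5 and C8; N5 bears the former H8, C1 and the saturated carbon; and C8 bears C1 where H8 stood.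

One level throughout, B3LYP-D3(BJ)/def2-SVP, gas phase, geometries and harmonic frequencies included; in this class two molecules meet at the saddle point; each barrier is taken from the separated molecules. To the electronic barrier is added the change in zero-point energy, the energy that a molecule's vibrations keep even at absolute zero. A correction of -1.8 kcal/mol leads from this step's barrier of 56.1 kcal/mol in electronic energy to 54.3 kcal/mol with zero-point energy. 75 steps of the class are counted: their median correction is -1.8 kcal/mol, and four of five run from -2.5 kcal/mol to -0.5 kcal/mol; this step's correction lies inside that range. For a further step of the class: its electronic barrier less 1.8 kcal/mol, margin 1.3 kcal/mol: enough in at least four of five counted steps. Here: 56.1 kcal/mol less 1.8 kcal/mol leaves 54.3 kcal/mol, against 54.3 kcal/mol computed: 0.0 kcal/mol apart, inside the margin.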